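`CC[C:8]#[N+:2][O-:1].CC/[CH:3]=[CH:9]/C=O`

The ring in which the bonds change has five atoms: O1, N2 and C8 from one partner, C3 and C9 from the other. The first partner is `CC[C:8]#[N+:2][O-:1]`, in which C8 carries an ethyl group and is drawn with a triple bond to N2, while N2 bears a formal positive charge and O1 a formal negative charge. The second partner is `CC/[CH:3]=[CH:9]/C=O`, in which C3 carries an ethyl group and C9 carries the aldehyde group, the two carbons being joined by a double bond. The product is `CC[C:8]1=[N:2][O:1][C@H:9](C=O)[C@H:3]1CC`, a ring of five atoms as drawn, with the aldehyde group on the carbon next to oxygen.

Reading the two sides of the equation against each other gives the list of changes. C8-C3 forms, and O1-C9 forms. C8-N2 drops to a double bond, and C3-C9 drops to a single bond. The two new bonds are of different kinds, one joining carbon to carbon and the other joining oxygen to carbon. Three questions are open. How high does the energy stand at the top of the path? Where on the path does that top lie? Do the two new bonds close in step, or does one of them run in front?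

An energy needs a convention: what follows is electronic energy at B3LYP-D3(BJ)/def2-SVP in the gas phase wherever nothing else is named, with each barrier counted from the complex of the two partners. A statement on how far a bond has come needs one as well: by bond order is meant the Wiberg bond order in the IAO basis.

The height of the top comes out as a barrier in electronic energy above the complex of the two partners at B3LYP-D3(BJ)/def2-SVP in the gas phase that comes to 13.7 kcal/mol. On the same geometry the second method yields a barrier in electronic energy above the complex of the two partners at ωB97M-V/def2-TZVP//B3LYP-D3(BJ)/def2-SVP in the gas phase that comes to 17.0 kcal/mol. As to its place, the transition state comes at 32% of the stretch of the path in which the bonds change.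

Beyond the top, the thing to look at is the pair of distances across the gap between the two partners, each with its bond order. In the middle region, at 49% of the stretch of the path in which the bonds change the electronic energy at B3LYP-D3(BJ)/def2-SVP in the gas phase is 9.0 kcal/mol above the complex of the two partners, with C8-C3 at 1.84 Å (bond order 0.65), O1-C9 at 2.26 Å (0.36). The two entries for the new bonds at this point can be read side by side, the carbon-carbon contact against the oxygen-carbon contact. On the question of sequence the computed answer is that along the path O1-C9 lags behind C8-C3.

What remains is the product end of the path. There the matter of interest is where each of the two new bonds has arrived, and where the energy stands relative to the starting complex. The stretch closes as follows: at 100% of the stretch of the path in which the bonds change the electronic energy at B3LYP-D3(BJ)/def2-SVP in the gas phase is 23.9 kcal/mol below the complex of the two partners, with C8-C3 at 1.53 Å (bond order 0.96), O1-C9 at 1.56 Å (0.85).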